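`FC(F)(F)Oc1cc[c:8]([N:5]=[N+:9]=[N-:3])[n:6]n1`

How high is the barrier when this azide closes onto its own ring, and what should I allow for on a next step of the same kind? Start with the groups around the reacting atoms: C8 of a pyridazine ring carries the azide group, whose chain runs N5, N9, N3, and next to C8 stands ring nitrogen N6, itself bonded to the second ring nitrogen: `FC(F)(F)Oc1cc[c:8]([N:5]=[N+:9]=[N-:3])[n:6]n1>>FC(F)(F)Oc1cc[c:8]2[n:5][n:9][n:3][n:6]2n1`. As drawn, from left to right, this step is an azide-tetrazole ring closure.

Across the ring from C8, on the carbon beside that second ring nitrogen, stands the trifluoromethoxy group, and two ring carbons bearing hydrogen complete the six-membered ring. The azide chain is drawn with a formal plus charge on N9 and a formal minus charge on the terminal atom N3. The new bond is N6-N3, from the end of the chain to the ring nitrogen. C8-N5 gains double-bond character, and C8-N6 drops to a single bond. The product, `FC(F)(F)Oc1cc[c:8]2[n:5][n:9][n:3][n:6]2n1`, has a new five-membered ring of C8, N5, N9, N3 and N6, fused to the six-membered ring along C8-N6, and N6 now bears N3 as its third neighbour.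

Electronic energies in the gas phase, barriers from the reactant at its lowest located minimum; both levels on geometries from B3LYP-D3(BJ)/def2-SVP. This step's barrier reads 23.1 kcal/mol at M06-2X/def2-TZVP and 19.6 kcal/mol at ωB97M-V/def2-TZVP, a move by -3.5 kcal/mol. Its class, 430 steps computed alike, has a median of -3.4 kcal/mol for that change, with eight of ten from -3.6 kcal/mol to -2.9 kcal/mol: this step lies inside that span. Take what M06-2X/def2-TZVP gives for the barrier of a next step computed alike, add the class's median, and the result estimates the ωB97M-V/def2-TZVP barrier within an allowance of 0.5 kcal/mol: in eight of ten cases or more a counted step stayed within the allowance. Before anything is added, this step's two barriers stand 3.5 kcal/mol apart; the median puts the sum at 19.7 kcal/mol, a distance of 0.1 kcal/mol: within the allowance. This step is one of the 430 steps counted.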